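`F[C:3]1=[CH:8][CH2:6][N:9]=[N:2][C@H:4]1c1ccccc1`

I start with what is drawn, atom by atom. C4 carries a phenyl group and one hydrogen. C6 is a plain methylene. C3 stands next to C4 and carries the fluorine. C8 stands next to C6 and carries one hydrogen, and a double bond joins it to C3. N2 is bonded to C4, N9 is bonded to C6, and a double bond joins the two nitrogens. The ring has six atoms. Walking round it, I pass C3, C8, C6, N9, N2 and C4. So each nitrogen sits on a saturated carbon, and one of those carbons bears the phenyl group.

I write the step out in full: `F[C:3]1=[CH:8][CH2:6][N:9]=[N:2][C@H:4]1c1ccccc1>>F/[C:3]([CH:8]=[CH2:6])=[CH:4]\c1ccccc1.[N:9]#[N:2]`.

As drawn, from left to right, this step is a retro-Diels-Alder loss of dinitrogen from a 3,6-dihydropyridazine to a diene.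

Now I read off which bonds must change. Two bonds break: C4-N2 and C6-N9. N2-N9 gains triple-bond character, and the two nitrogens leave as dinitrogen. C3-C4 rises to a double bond. C6-C8 rises to a double bond. C8-C3 drops to a single bond. The carbon chain that stays behind runs C6, C8, C3, C4, with the fluorine on C3 and the phenyl group on C4. I commit to that bookkeeping and move on.

Next I set down what a forecaster made of these structures, with no number in hand. The forecaster reasoned that the two breaking bonds would differ. The phenyl group on C4 should spread out whatever builds up there as C4-N2 stretches. That would make C4-N2 cheaper to loosen. The methylene at C6 would offer no such help. So C4-N2 should change before C6-N9. The forecaster pictured the two cleavages as distinguishable stages of the path. The forecaster argued that forming dinitrogen and the conjugated diene would release a great deal of energy. That release should push the transition state toward the reactant side. The forecaster concluded that the transition state would be early. The forecaster judged that this loss of dinitrogen from a monocyclic ring should be relatively easy. The forecaster guessed a figure for the barrier on those lines.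

That is the reasoning from the drawing. Now I walk the path from the reactant end, and I fix two conventions for the walk.

Energies are given in electronic energy at B3LYP-D3(BJ)/def2-SVP in the gas phase, unless something else is named, and a barrier is counted from the minimum at the reactant end of the path.

By bond order is meant the Wiberg bond order in the IAO basis.

I keep my eyes on the two carbon-nitrogen bonds that break, and I take a reading of them at the opening of the stretch.

1% into the stretch of the path in which the bonds change, the electronic energy at B3LYP-D3(BJ)/def2-SVP in the gas phase stands at 1.8 kcal/mol above the minimum at the reactant end of the path; C6-N9 is 1.52 Å long (bond order 0.93), C4-N2 is 1.58 Å long (0.86).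

My next question is where the top of the climb lies.

The transition state lies at 29% of the stretch of the path in which the bonds change.

How high is that top? The calculation finds a 5.7 kcal/mol barrier in electronic energy above the minimum at the reactant end of the path at B3LYP-D3(BJ)/def2-SVP in the gas phase. Beside it stands a 9.7 kcal/mol barrier in electronic energy above the minimum at the reactant end of the path at ωB97M-V/def2-TZVP//B3LYP-D3(BJ)/def2-SVP in the gas phase.

On the height, the blind forecast of 30.0 kcal/mol for the barrier in electronic energy above the minimum at the reactant end of the path at B3LYP-D3(BJ)/def2-SVP in the gas phase was 24.3 kcal/mol too high.

Its place on the path comes next: the blind forecast that the transition state would be early holds: judged by how far the bond changes have come, the transition state is early.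

I go back to the atoms now. What do the two breaking bonds look like at the top of the climb?

29% into the stretch of the path in which the bonds change, the electronic energy at B3LYP-D3(BJ)/def2-SVP in the gas phase stands at 5.7 kcal/mol above the minimum at the reactant end of the path; C6-N9 is 1.66 Å long (bond order 0.73), C4-N2 is 1.92 Å long (0.54).

The point at 29% of that stretch is not the path's end: its energy stands 45.0 kcal/mol above the minimum at the product end of the path.

The step has a -39.3 kcal/mol reaction energy in electronic energy between the minima at the two ends of the path at B3LYP-D3(BJ)/def2-SVP in the gas phase.

Do the two carbon-nitrogen bonds change together or one after the other?

The blind forecast that C4-N2 would change before C6-N9 along the path has the numbers leaning its way: they put C4-N2 ahead, though not by enough on every measure for a firm call.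

And what shape does the path have as a whole?

The forecast that the path would run in two stages does not hold: the path has a single stage.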